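What do the drawn structures show? In `F[C@H:6]([CH2:7][CH:3]=[CH2:8])[CH:5]=[CH2:1]` the carbon C6 carries a fluorine, a hydrogen, the vinyl group made of C5 and C1, and the methylene C7. C7 in turn is joined to the second vinyl group, made of C3 and C8. The fluorine thus sits on one end of the only single bond that links the two allyl units.

Which bonds must change to reach `F/[CH:6]=[CH:5]\[CH2:1][CH2:8][CH:3]=[CH2:7]`? C8-C1 forms and C7-C6 breaks. C3-C7 rises to a double bond, and so does C6-C5. C8-C3 drops to a single bond, and so does C5-C1. The six reacting carbons make up a ring at the transition state, and its shape is a boat. In the product the fluorine stands on a double-bond carbon, on the same side as the chain.

How high would one guess the climb to be? The forecaster reasoned that a boat should cost extra over a chair. It reasoned that fluorine on C6 would weaken and polarise the breaking bond, so that the barrier should come out below that of an unsubstituted boat.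

What would one guess for the energy balance? The forecaster expected a gain from turning a terminal alkene into an internal one, but it was mistaken in this, as both double bonds of the product still lie at the ends of the carbon chain. It expected a further gain from fluorine moving onto a vinylic carbon, and it thought that the cis arrangement would cost nothing for so small a substituent. The step should therefore release energy.

A convention is needed at this point: barriers are counted from the reactant at its lowest located minimum; unless something else is named they are given in electronic energy, in the gas phase, at ωB97M-V/def2-TZVP//B3LYP-D3(BJ)/def2-SVP.

What is the bare number? The calculation gives a barrier of 48.2 kcal/mol in electronic energy above the reactant at its lowest located minimum at ωB97M-V/def2-TZVP//B3LYP-D3(BJ)/def2-SVP in the gas phase. Against that value, the blind forecast of 40.0 kcal/mol for the barrier in electronic energy above the reactant at its lowest located minimum at ωB97M-V/def2-TZVP//B3LYP-D3(BJ)/def2-SVP in the gas phase came out 8.2 kcal/mol too low.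

What does the balance of the two sides come to? The calculation gives a reaction energy of 0.7 kcal/mol in electronic energy between the separate, relaxed molecules of the two sides at ωB97M-V/def2-TZVP//B3LYP-D3(BJ)/def2-SVP in the gas phase. On this count, the blind forecast of -5.0 kcal/mol for the reaction energy in electronic energy between the separate, relaxed molecules of the two sides at ωB97M-V/def2-TZVP//B3LYP-D3(BJ)/def2-SVP in the gas phase came out 5.7 kcal/mol too low.

What happens when vibrations are counted? Zero-point energy is the vibrational energy that a molecule keeps even in its lowest vibrational state. According to the calculation, going from electronic energy to electronic energy with zero-point energy lowers the barrier by 1.1 kcal/mol. One kind of energy further on, going from electronic energy to enthalpy lowers the barrier by 1.7 kcal/mol.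

And the free energy? By the calculation, going from electronic energy to free energy (harmonic, 1 atm) moves the barrier by 0.0 kcal/mol, which counts as about the same. With the other treatment of the low modes and the other standard state, the calculation gives a barrier of 47.9 kcal/mol in free energy (low modes after Grimme, 1 M) above the reactant at its lowest located minimum at ωB97M-V/def2-TZVP//B3LYP-D3(BJ)/def2-SVP in the gas phase.

From where else can one count? Taken from the other starting point, the calculation gives a barrier of 46.1 kcal/mol in electronic energy above the minimum at the reactant end of the path at ωB97M-V/def2-TZVP//B3LYP-D3(BJ)/def2-SVP in the gas phase.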